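Could you walk me through this step, `C[C:6](=O)[O:9]/[C:8](C)=[CH:5]\[C:2](C)=[N:7]\C1CC1>>C[C:6](=O)[N:7](C1CC1)/[C:2](C)=[CH:5]\[C:8](C)=[O:9]`: how high is its barrier, and what does its transition state look like?

The forecaster pictured the lone pair of the imine nitrogen attacking the acetyl carbon of the ester and the bond to the ester oxygen loosening in the same motion. Let us check that picture against what is drawn, because everything else rests on it. In the reactant, C6 is the carbonyl carbon of the acetyl group and stands on O9. O9 is bonded to C8, which carries a methyl group and a double bond to C5. C5 is joined to C2, which carries the other methyl group and a double bond to N7, and N7 bears the cyclopropyl group. In the product, the acetyl group stands on N7, and O9 is a carbonyl oxygen on C8. So N7-C6 forms and O9-C6 breaks. Along the chain, C2-C5 rises to a double bond and C8-O9 rises to a double bond, whereas N7-C2 drops to a single bond and C5-C8 drops to a single bond.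

As drawn, from left to right, this step is a 1,5-shift of an acyl group from oxygen to nitrogen.

Now follow the forecaster's reasoning on the shape of the saddle point. It pictured a carbon close to tetrahedral sharing its bonding between the incoming nitrogen and the departing oxygen. The forecaster reasoned that the carbon-oxygen bond of an ester was strong and that the imine nitrogen was only a moderate nucleophile. It concluded that the two partial bonds should be of similar length, with the nitrogen-carbon bond a little the longer of the two. The transition state was therefore expected to be central. On the height of the climb, the forecaster argued that the carbonyl would have to pyramidalize and that the conjugation of the enol ester would be interrupted. The forecaster judged that no proton relay or base would be at hand to ease these costs.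

Now to the calculation, one question at a time, and the ester linkage comes up for inspection.

In the computed path the linkage starts out with O9-C6 at 1.37 Å at the reactant end of the path and then stands with O9-C6 at 1.53 Å at the transition state. The forecast of 1.80 Å for O9-C6 came out 0.27 Å too long.

Next comes the nitrogen side of the exchange. The path finishes there with N7-C6 at 1.39 Å at the product end of the path, and the structure between the two ends has N7-C6 at 1.88 Å at the transition state. The forecast of 1.90 Å for N7-C6 came out 0.02 Å too long, which counts as a hit.

The calculation characterises that structure by a single imaginary frequency of 283i cm-1. N7-C6 makes up 85% of the stretching of the two forming and breaking bonds in the imaginary mode, and O9-C6 makes up 15% of the stretching of the two forming and breaking bonds in the imaginary mode.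

Distances are one measure, and bond orders are another, so let us define those before using them: the bond orders are of Wiberg's kind, in the IAO basis and the charges are IAO charges, at B3LYP-D3(BJ)/def2-SVP. The two bonds of the exchange come out with N7-C6 with a bond order of 0.44 at the transition state and O9-C6 with a bond order of 0.71. Along the carbon chain, the same structure has C2-C5 with a bond order of 1.20 and C5-C8 with a bond order of 1.53. The two bonds to nitrogen and oxygen in the chain stand with N7-C2 with a bond order of 1.61 and C8-O9 with a bond order of 1.21.

Expressed as progress, N7-C6 stands at 38% of its change in bond order, and O9-C6 stands at 29% of its change in bond order. On average the two forming and breaking bonds stand at 33% of their change in bond order, with a synchronicity of 0.86 at the transition state. The blind forecast that the transition state would be central does not hold: this is an early transition state.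

That leaves the energy, and here we need the convention: energies are given in electronic energy at ωB97M-V/def2-TZVP//B3LYP-D3(BJ)/def2-SVP in the gas phase, unless something else is named, and a barrier is counted from the reactant at its lowest located minimum. Over the whole step, the calculation arrives at a -9.8 kcal/mol reaction energy in electronic energy between the separate, relaxed molecules of the two sides at ωB97M-V/def2-TZVP//B3LYP-D3(BJ)/def2-SVP in the gas phase.

For the climb itself, the barrier in electronic energy above the reactant at its lowest located minimum in the gas phase, always with the saddle point and the minima on both sides as optimised at B3LYP-D3(BJ)/def2-SVP, comes to 8.2 kcal/mol at B3LYP-D3(BJ)/def2-SVP, 9.8 kcal/mol at M06-2X/6-311+G(d,p), 8.6 kcal/mol at ωB97X-D/def2-SVP, 10.1 kcal/mol at ωB97X-D/def2-TZVP and 9.6 kcal/mol at ωB97M-V/def2-TZVP. The blind forecast of 27.0 kcal/mol for the barrier in electronic energy above the reactant at its lowest located minimum at ωB97M-V/def2-TZVP//B3LYP-D3(BJ)/def2-SVP in the gas phase came out 17.4 kcal/mol too high.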